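`C[c:4]1[n:2][n:3][cH:1][n:6][n:7]1.C[C:8](C(F)(F)F)=[CH2:9]>>C[C@:4]12[N:2]=[N:3][C@H:1]([N:6]=[N:7]1)[CH2:9][C@:8]2(C)C(F)(F)F`

`C[c:4]1[n:2][n:3][cH:1][n:6][n:7]1.C[C:8](C)=[CH2:9]>>C[C@:4]12[N:2]=[N:3][C@H:1]([N:6]=[N:7]1)[CH2:9][C:8]2(C)C`

The two reactions drawn here belong to one class: read from left to right, each is a Diels-Alder reaction of an azine with an alkene or allene.

In both reactions the azine is one molecule, a six-membered ring of four nitrogen atoms and two carbon atoms, running C4, N2, N3, C1, N6, N7; C4 carries a methyl group and C1 a hydrogen. Its partner in each case is an alkene with the double bond C8-C9, in which C9 is a methylene end and C8 carries one methyl group. The one group that is changed stands on C8: the trifluoromethyl member has a trifluoromethyl group there as the second substituent, and the methyl member has a second methyl group. C8 is itself a reacting atom, one that gains a bond. Two new bonds form across the ring, C4-C8 and C1-C9, in the same step. C8-C9 drops to a single bond. In the ring, C4-N2, C4-N7, N3-C1 and N6-C1 drop to single bonds, while N2-N3 and N7-N6 rise to double bonds. Each product is a bicycle with C4 and C1 as bridgeheads, linked by three two-atom bridges: N2-N3, N7-N6 and C9-C8. C4 keeps its methyl group and C1 its hydrogen. In the product of the trifluoromethyl member C8 bears a methyl and a trifluoromethyl group, and in the product of the methyl member it bears two methyl groups.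

One set of geometries, from B3LYP-D3(BJ)/def2-SVP, serves both kinds of energy, and the harmonic frequencies come from there too; the numbers compared are barriers at B3LYP-D3(BJ)/def2-SVP in the gas phase; the two barriers have the same kind of zero: the separated molecules; a gap is called only where it is larger than 1.0 kcal/mol; for the free energies every molecule counts as an ideal gas at 1 atm and 298.15 K; at the saddle point the two molecules move as one: of two molecules' translation and rotation only one molecule's is left, and the free energy counts that loss where the electronic energy does not.

In electronic energy the barrier is 13.7 kcal/mol for the trifluoromethyl member and 10.6 kcal/mol for the methyl member: the methyl member has the lower barrier, by 3.1 kcal/mol.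

The barriers in free energy are 30.0 kcal/mol for the trifluoromethyl member and 26.5 kcal/mol for the methyl member; between the two lies a gap of 3.5 kcal/mol, the methyl member being the lower.

Between electronic energy and free energy the two barriers move by +16.3 kcal/mol (the trifluoromethyl member) and +15.9 kcal/mol (the methyl member); taken as the methyl member's barrier less the trifluoromethyl member's, the gap is -3.1 kcal/mol in electronic energy and -3.5 kcal/mol in free energy, a move of 0.4 kcal/mol.

With 319 pairs of 277 reactions of this class counted, 15.9 kcal/mol is the median size of a barrier's move and 0.6 kcal/mol that of a gap's; eight of ten gaps move by 1.1 kcal/mol or less; taken over the 193 pairs whose gap is called in electronic energy: the same order in free energy in 157, the other order in none, too close to call in 36; the class's count takes in this pair too.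

If a further pair of this class is in question, take the gap in electronic energy as the estimate of the gap in free energy, usually to within 1.1 kcal/mol; a single barrier is another matter: its median move, 15.9 kcal/mol, is at least twice the gap's, 0.6 kcal/mol; what is counted is what the change of the kind of energy does to a pair's gap, not the error of the harmonic treatment.

Here the gap moves by 0.4 kcal/mol, which is within the allowance of 1.1 kcal/mol; the order of the two holds, with the methyl member the lower in electronic energy as in free energy.

How often such an estimate holds was counted on some computed cases of the class; for further cases it may hold less often.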